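In `C1CC1[N+:8](=[CH2:3])[O-:6].C/[CH:5]=[N:1]/C>>C[C@@H:5]1[O:6][N:8](C2CC2)[CH2:3][N:1]1C`, which bonds have to be made, and which have to be given up?

The step drawn here, read from left to right, is a 1,3-dipolar cycloaddition of a nitrone to an imine. Two bonds have to be made, C3-N1 and O6-C5, and we can find both by reading each side in turn. On the left stands the nitrone `[CH2:3]=[N+:8]([O-:6])C1CC1`. Its C3 is a methylene end, double-bonded to N8. N8 carries the formal positive charge, the cyclopropyl group and O6, and O6 carries the formal negative charge. Beside it stands the imine `C/[CH:5]=[N:1]/C`. Its C5 bears a methyl group and a hydrogen and is double-bonded to N1, which bears a methyl group of its own. On the right stands a single molecule, `C[C@@H:5]1[O:6][N:8](C2CC2)[CH2:3][N:1]1C`, with no formal charges. Its ring has five atoms: C5, O6, N8, C3 and N1. The new bond C3-N1 joins the methylene end of the nitrone to the imine nitrogen. The new bond O6-C5 joins the nitrone oxygen to the imine carbon. Nothing is cut outright: C3-N8 drops to a single bond, and N1-C5 drops to a single bond. C5 is a stereocentre in the product, drawn in one configuration, with O6, N1, a methyl group and a hydrogen around it.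

One set of geometries, optimised at B3LYP-D3(BJ)/def2-SVP, serves both levels; by reaction energy is meant the difference between the separate, relaxed molecules of the two sides; electronic energies in the gas phase are used throughout. The reaction energy of this step is -21.3 kcal/mol at B3LYP-D3(BJ)/def2-SVP, -14.2 kcal/mol at B3LYP-D3(BJ)/def2-TZVP; that is a shift of +7.1 kcal/mol. Over 73 counted steps of this class, shifts run from +6.9 kcal/mol to +9.6 kcal/mol in eight cases of ten, with a median of +7.7 kcal/mol; this step is among those counted and lies inside that span. As to a further step of the class, the class's rule gives its reaction energy at B3LYP-D3(BJ)/def2-TZVP as the one at B3LYP-D3(BJ)/def2-SVP plus 7.7 kcal/mol; the margin is 1.9 kcal/mol, that span's farthest reach from its median; the margin is on the shift between the two levels alone, not on how accurate either level is. Applied to this step, the rule turns -21.3 kcal/mol into -13.6 kcal/mol (plus 7.7 kcal/mol), against -14.2 kcal/mol at B3LYP-D3(BJ)/def2-TZVP; 0.6 kcal/mol apart, inside the margin. With the geometries unchanged, a better level, ωB97M-V/def2-TZVP, gives this step a reaction energy of -24.7 kcal/mol.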